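Student: When someone quotes the barrier of a step, which number do they mean, given that I keep meeting several for one saddle point?

Tutor: Let us take one real case and begin with the drawing: `FC(F)(F)[C:8]#[N+:3][S-:2].CC(=O)[C:5]#[CH:7]>>CC(=O)[c:5]1[c:8](C(F)(F)F)[n:3][s:2][cH:7]1`. On the left, C8 carries the trifluoromethyl group and is triply bonded to N3, and N3 is bonded to S2. N3 bears the positive formal charge and S2 the negative one. In the other molecule, C5 carries the acetyl group and is triply bonded to C7, the terminal carbon with its one hydrogen. On the right, the trifluoromethyl and acetyl groups sit on neighbouring atoms of a ring, C8 and C5, and S2 is joined to C7. Two bonds form, C8-C5 and S2-C7.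

As drawn, from left to right, this step is a 1,3-dipolar cycloaddition of a nitrile sulfide to an alkyne.

So what is open? How high is the saddle point above the two starting molecules? Does that height stay put as we pass from one kind of energy to the next? Which kinds shift it, and in which direction? What does the choice of standard state do to it? Every barrier below belongs to one and the same saddle point.

Let us fix the convention. Barriers are counted from the separated molecules; unless something else is named they are given in electronic energy, in the gas phase, at ωB97M-V/def2-TZVP//B3LYP-D3(BJ)/def2-SVP.

Start with the bare electronic energy, where the calculation gives the step a barrier of 4.3 kcal/mol in electronic energy above the separated molecules at ωB97M-V/def2-TZVP//B3LYP-D3(BJ)/def2-SVP in the gas phase.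

Zero-point energy is the vibrational energy that a molecule retains even in its ground vibrational state. With that term included, the step has a barrier of 5.0 kcal/mol in electronic energy with zero-point energy above the separated molecules at ωB97M-V/def2-TZVP//B3LYP-D3(BJ)/def2-SVP in the gas phase.

Enthalpy comes next, and here the step shows a barrier of 4.7 kcal/mol in enthalpy above the separated molecules at ωB97M-V/def2-TZVP//B3LYP-D3(BJ)/def2-SVP in the gas phase.

Free energy is the following kind. With harmonic vibrations throughout, the step carries a barrier of 17.5 kcal/mol in free energy (harmonic, 1 atm) above the separated molecules at ωB97M-V/def2-TZVP//B3LYP-D3(BJ)/def2-SVP in the gas phase. Seen as a shift, going from electronic energy to free energy (harmonic, 1 atm) at B3LYP-D3(BJ)/def2-SVP in the gas phase raises the barrier, counted from the separated molecules, by 13.2 kcal/mol.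

What about the treatment of the low modes? Handled after Grimme, they give the step a barrier of 17.8 kcal/mol in free energy (low modes after Grimme, 1 atm) above the separated molecules at ωB97M-V/def2-TZVP//B3LYP-D3(BJ)/def2-SVP in the gas phase.

Now take the other standard state. With harmonic vibrations again, the calculation arrives at a barrier of 15.6 kcal/mol in free energy (harmonic, 1 M) above the separated molecules at ωB97M-V/def2-TZVP//B3LYP-D3(BJ)/def2-SVP in the gas phase. With the low modes after Grimme on that standard state, the step shows a barrier of 15.9 kcal/mol in free energy (low modes after Grimme, 1 M) above the separated molecules at ωB97M-V/def2-TZVP//B3LYP-D3(BJ)/def2-SVP in the gas phase.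

Where does the step lead?

The step shows a reaction energy of -84.1 kcal/mol in electronic energy between the minima at the two ends of the path at B3LYP-D3(BJ)/def2-SVP in the gas phase.

It has a reaction energy of -93.1 kcal/mol in electronic energy between the minima at the two ends of the path at ωB97M-V/def2-TZVP//B3LYP-D3(BJ)/def2-SVP in the gas phase.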